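Two bonds matter in `C[N+:7]([B-:6](F)(F)[CH2:1][C:3](c1cccc(C#N)c1)=[CH2:4])=[CH2:2]>>C[N:7]([B:6](F)F)[CH2:2][CH2:4][C:3](c1cccc(C#N)c1)=[CH2:1]`: C4-C2 has to form and C1-B6 has to break. The atoms run from C2 through N7, B6, C1 and C3 to C4, and the two ends of that chain are the ones that join. In the same step N7-C2 and C4-C3 each drop to a single bond, and C3-C1 rises to a double bond. That drawing is the 3-cyanophenyl member. The 2-furyl member, `C=C(C[B-](F)(F)[N+](=C)C)c1ccco1`, has a 2-furyl group where the other has its 3-cyanophenyl group, and the rest of the molecule is the same.

The group that changes stands on C3. That atom neither gains nor loses a neighbour, but it is joined to C4, which takes on the new bond, and to C1, which gives up its bond to boron. The change therefore sits next to both reacting ends. What does it do to the barrier? And how far has each bond come at the saddle point of each member?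

Here the level is ωB97M-V/def2-TZVP//B3LYP-D3(BJ)/def2-SVP in the gas phase, energies are told in electronic energy and a barrier is measured from the reactant at its lowest located minimum, save where something else is named. From the 3-cyanophenyl member to the 2-furyl member the barrier in electronic energy above the reactant at its lowest located minimum at ωB97M-V/def2-TZVP//B3LYP-D3(BJ)/def2-SVP in the gas phase goes down by 1.9 kcal/mol, from 8.9 kcal/mol to 7.0 kcal/mol.

Now the two saddle points, and for these charges are IAO charges and bond orders are Wiberg bond orders in the IAO basis, at B3LYP-D3(BJ)/def2-SVP. The group's neighbour C4 carries the new bond, and that is the place to begin: how long is C4-C2 at each saddle point? C4-C2 at the transition state of the 2-furyl member, 2.14 Å, is longer than that bond at the transition state of the 3-cyanophenyl member, 2.09 Å. Then comes the bond that breaks at the group's other neighbour, with C1-B6 at 1.77 Å at the transition state of the 3-cyanophenyl member and C1-B6 at 1.74 Å at the transition state of the 2-furyl member.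

Which of the two bonds has come further within each member? At the transition state of the 3-cyanophenyl member, C4-C2 is further along than C1-B6, and at the transition state of the 2-furyl member, C1-B6 is less advanced than C4-C2. As for the place of the saddle point along the path, the transition state is early in both members.

What about the charges on the reacting atoms? The two members are about the same in the charge on C4, the charge on C1, the charge on B6 and the charge on C2, all at the transition state.

Where does the step end? The reaction energy in electronic energy between the reactant and the product, each at its lowest located minimum at ωB97M-V/def2-TZVP//B3LYP-D3(BJ)/def2-SVP in the gas phase for the 3-cyanophenyl member, -23.8 kcal/mol, and that for the 2-furyl member, -24.0 kcal/mol, are about the same.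

And what does the pair of barriers look like from the geometry calculation itself? The barrier in electronic energy above the reactant at its lowest located minimum at B3LYP-D3(BJ)/def2-SVP in the gas phase for the 2-furyl member, 3.3 kcal/mol, is lower than that for the 3-cyanophenyl member, 4.7 kcal/mol.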